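I begin with the groups that sit beside each moving bond. The step, each time, is the passage of two joined aromatic rings through one plane. I take the drawings in turn and keep the atom labels in view. Geometries and energies were computed with OrbMol v2, a neural network potential.

First I draw case A: `O[NH:12][C:1](=[O:4])[c:8]1ccc[cH:6][c:2]1-[c:13]1[c:3]([C:7]([NH:5]c2ccccn2)=[O:10])ccc[cH:9]1`. Its moving part, C2-C13, joins a pair of benzene rings. Next to the axis of case A, C8 bears an acyl carbon, C6 bears a hydrogen, C3 bears an acyl carbon and C9 bears a hydrogen. C1 belongs to an amide whose nitrogen carries a hydroxyl group and H12. C7 belongs to an amide whose nitrogen carries a pyridine ring and H5. O4 is the carbonyl oxygen on C1, and O10 is the carbonyl oxygen on C7.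

Next comes case B: `Clc1cc[c:17]([Cl:16])[c:20](-[c:19]2[n:14]c3ccccn3[c:18]2NC2CCCCC2)[cH:15]1`. Here C20-C19 joins a benzene ring to the imidazole ring of a fused system. Of the four atoms beside the axis of case B, C15 bears a hydrogen, C17 bears a chlorine, N14 is bare and C18 bears a nitrogen substituent. A cyclohexyl ring hangs on the amine nitrogen at C18. The imidazole ring shares an edge with a pyridine ring, and a second chlorine sits on the benzene carbon next to C15.

Last I draw case C: `O=C(NC1CCCCC1)c1c[n:24][c:22](-[c:21]2[cH:25]ccc[c:28]2[Cl:23])[c:26](-[c:27]2ccccc2Cl)n1`. This time C21-C22 joins a benzene ring to a pyrazine ring. Next to the axis of case C, C26 bears an aryl ring, N24 is bare, C28 bears a chlorine and C25 bears a hydrogen. The aryl ring on C26 holds a chlorine of its own. A cyclohexyl amide sits on the pyrazine, at the edge away from C22.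

How do the barriers rank?

I run case A through the turn. At the saddle point C8 of case A faces C9 and C6 faces C3. The angle between the two ring planes of case A moves from about 75° through 0° at the saddle point to about 75°. Where C8 of case A passes C9, C1···H9 closes to 2.10 Å at the saddle point. Now I watch the amide hydrogens. The distance H12···O10 of case A moves from 2.0 Å through 5.9 Å at the saddle point to 7.3 Å. The distance H5···O4 of case A goes from 7.3 Å before the turn to 6.0 Å at the saddle point and to 2.0 Å after the turn. I also check the bonds that carry the amides. The group joined through C1-C8 of case A turns as well. A turn about C3-C7 of case A comes with the motion.

I follow case B through the turn. In the flat form of case B C17 lines up with N14, and C15 with C18. The angle between the two ring planes of case B moves from about 55° through 10° at the saddle point to about 60°. Where C17 of case B passes N14, Cl16···N14 closes to 2.92 Å at the saddle point. The potential's training target was ωB97M-V/def2-TZVPD, which it reproduces approximately.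

I follow case C the same way. At the saddle point C28 of case C faces N24 and C25 faces C26. The twist of one ring against the other of case C moves from about 75° through 2° at the saddle point to about 55°. On the edge where C28 of case C faces N24, the closest contact at the saddle point is Cl23···N24 at 2.81 Å. C26-C27 of case C turns as well on the way.

I have the motions, and I move on to the energies. Read electronic energy, gas phase, counted from the starting minimum. I find a climb of 18.1 kcal/mol to the saddle point for case A. I read a saddle point 4.7 kcal/mol above the start for case B. I note a climb of 12.7 kcal/mol to the saddle point for case C. One starting conformer of each molecule was followed. The end of case A lies at 0.7 kcal/mol against the start, which counts as level. One saddle point was located for each molecule, and no further one was sought. End minus start of case B is 0.6 kcal/mol, too little to call one the lower. Ranked by rising barrier: case B, case C, case A. End minus start of case C comes to 0.7 kcal/mol, and the two count as level. The molecules differ far from the axis too, and the barriers include those differences.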